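`N#C/[CH:2]=[CH:1]\[CH:6]=[CH2:5].O=C/[CH:7]=[CH:8]/Cl`

Two bonds have to be made: C5-C7 forms and C2-C8 forms. None of the drawn bonds has to be cut outright. What else must give way can be read off the drawn structures. In the diene `N#C/[CH:2]=[CH:1]\[CH:6]=[CH2:5]` the bonds C5-C6 and C1-C2 are double, and each drops to a single bond. Between them, C6-C1 rises to a double bond. In the partner `O=C/[CH:7]=[CH:8]/Cl` the bond C7-C8 drops to a single bond. C2 bears the cyano group, C8 the chlorine, C7 the aldehyde group, and C5 is a plain methylene end. The result is `N#C[C@@H]1C=CC[C@@H](C=O)[C@@H]1Cl`, a cyclohexene with three stereocentres in a row.

What has to be known about the saddle point itself? In the optimised structure the reacting atoms C1, C2, C8, C7, C5 and C6 form a ring of six atoms, the approach is endo, and the diene is s-cis. That structure, like the minima on both sides, was optimised at B3LYP-D3(BJ)/def2-SVP; every other level below is a single point on these structures.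

How high is the barrier, and how much of the answer hangs on the level that is asked? A number means nothing until its convention is fixed: what follows is electronic energy at B3LYP-D3(BJ)/def2-SVP in the gas phase wherever nothing else is named, with each barrier counted from the separated molecules. At the geometry's own level the step has a barrier of 16.8 kcal/mol in electronic energy above the separated molecules at B3LYP-D3(BJ)/def2-SVP in the gas phase. The same level assigns it a -38.9 kcal/mol reaction energy in electronic energy between the separate, relaxed molecules of the two sides at B3LYP-D3(BJ)/def2-SVP in the gas phase.

What happens if only the basis set is changed? The calculation then yields a barrier of 21.6 kcal/mol in electronic energy above the separated molecules at B3LYP-D3(BJ)/def2-TZVP//B3LYP-D3(BJ)/def2-SVP in the gas phase. As a difference: set against B3LYP-D3(BJ)/def2-SVP, B3LYP-D3(BJ)/def2-TZVP//B3LYP-D3(BJ)/def2-SVP raises the barrier, counted from the separated molecules, by 4.9 kcal/mol, both in electronic energy in the gas phase. For the two sides of the reaction this level finds a -30.0 kcal/mol reaction energy in electronic energy between the separate, relaxed molecules of the two sides at B3LYP-D3(BJ)/def2-TZVP//B3LYP-D3(BJ)/def2-SVP in the gas phase.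

And with another functional on that triple-zeta basis? Here the saddle point stands at a barrier of 23.5 kcal/mol in electronic energy above the separated molecules at ωB97M-V/def2-TZVP//B3LYP-D3(BJ)/def2-SVP in the gas phase. Put against the starting value, set against B3LYP-D3(BJ)/def2-SVP, ωB97M-V/def2-TZVP//B3LYP-D3(BJ)/def2-SVP raises the barrier, counted from the separated molecules, by 6.8 kcal/mol, both in electronic energy in the gas phase. The reaction itself comes with a -41.6 kcal/mol reaction energy in electronic energy between the separate, relaxed molecules of the two sides at ωB97M-V/def2-TZVP//B3LYP-D3(BJ)/def2-SVP in the gas phase.

One level is left to ask, different in both functional and basis set. What does it say of the product side? It gives a -41.3 kcal/mol reaction energy in electronic energy between the separate, relaxed molecules of the two sides at ωB97X-D/6-311+G(d,p)//B3LYP-D3(BJ)/def2-SVP in the gas phase. And of the saddle point? The single point there leads to a barrier of 24.1 kcal/mol in electronic energy above the separated molecules at ωB97X-D/6-311+G(d,p)//B3LYP-D3(BJ)/def2-SVP in the gas phase. How does that stand against the level of the geometry? The computed answer is this: set against B3LYP-D3(BJ)/def2-SVP, ωB97X-D/6-311+G(d,p)//B3LYP-D3(BJ)/def2-SVP raises the barrier, counted from the separated molecules, by 7.4 kcal/mol, both in electronic energy in the gas phase.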